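Let us look at what sits around the reacting atoms in `C/[N+:5]([CH2-:7])=[CH:6]\[C:8](C)=O.CO[C:3]#[CH:4]>>CO[C:3]1=[CH:4][CH2:7][N:5](C)[C@@H:6]1[C:8](C)=O`. The ylide `[CH2-:7]/[N+:5](C)=[CH:6]/[C:8](C)=O` has an acetyl group on C6, a methyl group on N5 and a bare methylene end at C7. Its partner `[CH:4]#[C:3]OC` is an alkyne with a methoxy group on C3 and only hydrogen on C4. The other member keeps this ylide and takes `[CH:4]#[C:3]c1ccccn1`, with a 2-pyridyl group on C3, and ends as `C[C:8](=O)[C@H:6]1[C:3](c2ccccn2)=[CH:4][CH2:7][N:5]1C`. In both members C6-C3 forms and C7-C4 forms in the same step. The one change sits on C3, an atom that gains a bond.

What should we make of that before any number? The forecaster pictured C7 as the nucleophilic end of the ylide and judged that the outcome would hang on how electrophilic C4 should be in each alkyne. The forecaster expected the 2-pyridyl ring to leave C4 electron-poor and to conjugate with the forming alkene. It reasoned that the methoxy oxygen would push density onto C4 and that C7 would be forced onto an electron-rich carbon. The forecaster concluded that the 2-pyridyl member would have the lower barrier and put a figure on the gap.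

Unless the sentence names something else, read every energy as electronic energy at ωB97M-V/def2-TZVP on geometries from B3LYP-D3(BJ)/def2-SVP in the gas phase and every barrier as measured from the separated molecules. Concerning the direction, the blind forecast that the 2-pyridyl member would have the lower barrier holds: the barrier in electronic energy above the separated molecules at ωB97M-V/def2-TZVP//B3LYP-D3(BJ)/def2-SVP in the gas phase for the 2-pyridyl member, 0.6 kcal/mol, is lower than that for the methoxy member, 3.5 kcal/mol. The blind forecast of 3.0 kcal/mol for the gap by which the 2-pyridyl member would lie below the other, both barriers taken in electronic energy above the separated molecules at ωB97M-V/def2-TZVP//B3LYP-D3(BJ)/def2-SVP in the gas phase, came out 0.1 kcal/mol too large, which counts as a hit.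

With the group on C3 swapped, the calculation has it that the barrier in electronic energy above the separated molecules at ωB97M-V/def2-TZVP//B3LYP-D3(BJ)/def2-SVP in the gas phase of the 2-pyridyl member lies 2.9 kcal/mol below that of the methoxy member. A second pair of barriers stands beside these: the barrier in electronic energy above the separated molecules at B3LYP-D3(BJ)/def2-SVP in the gas phase for the methoxy member, 0.8 kcal/mol, is higher than that for the 2-pyridyl member, -3.9 kcal/mol.

Now we turn to the two transition states. Bond orders are Wiberg bond orders in the IAO basis and charges are IAO charges, at B3LYP-D3(BJ)/def2-SVP. The transition state is early in both members. The bond we ask about next is C6-C3, which ends on the carbon carrying the varied group. Here the share of its change in bond order that C6-C3 has made at the transition state of the 2-pyridyl member, 12%, is smaller than that at the transition state of the methoxy member, 21%. For the methoxy member taken alone, C7-C4 and C6-C3 are about equally far along at the transition state of the methoxy member. Elsewhere in the forming ring, the two members are about the same in the share of its change in bond order that C7-C4 has made, the charge on C6 and the charge on C7, all at the transition state. For the whole step, the reaction energy in electronic energy between the separate, relaxed molecules of the two sides at ωB97M-V/def2-TZVP//B3LYP-D3(BJ)/def2-SVP in the gas phase for the 2-pyridyl member, -79.1 kcal/mol, is higher than that for the methoxy member, -83.6 kcal/mol.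

That leaves the two alkyne carbons, and we write their charges side by side. The charge on C3 at the transition state of the methoxy member, 0.12 e, is more positive than that at the transition state of the 2-pyridyl member, -0.04 e, and the charge on C4 at the transition state of the 2-pyridyl member, -0.23 e, is more positive than that at the transition state of the methoxy member, -0.37 e.

Does the charge on C4 go along with the barrier here?

In this pair the lower barrier in electronic energy above the separated molecules at ωB97M-V/def2-TZVP//B3LYP-D3(BJ)/def2-SVP in the gas phase goes with the less negative charge on C4 at the transition state.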